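How high is the climb when these two molecules close a ring, and where along the path does its top lie?

Let us start with the ring of five atoms in which the bonds change, and with the reaction as drawn: `C[CH:1]=[N+:2]=[N-:5].C[C:6]#[C:9]C(F)F>>C[C@H:1]1[N:2]=[N:5][C:9](C(F)F)=[C:6]1C`. Read the labels off with me, one partner at a time. Three of the five atoms, C1, N2 and N5, belong to `C[CH:1]=[N+:2]=[N-:5]`. C1 carries a methyl group and one hydrogen; it is joined to N2, and N2 is joined to the terminal N5. The other two atoms, C6 and C9, belong to `C[C:6]#[C:9]C(F)F`, where they share a triple bond. C6 carries a methyl group and C9 a difluoromethyl group.

Now go round the ring in the drawing on the right of the arrow: C1, N2, N5, C9, C6, and back to C1. Two bonds form, C1-C6 and N5-C9, and these close the ring. C1-N2 drops to a single bond. C6-C9 is drawn triple on the left of the arrow and double on the right.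

As drawn, from left to right, this step is a 1,3-dipolar cycloaddition of a diazo compound to an alkyne.

That leaves three things open for us: how high the top of the climb stands, where on the path it lies, and how far the two new bonds have come there. Two conventions come in at this stage. Unless the sentence names something else, read every energy as electronic energy at B3LYP-D3(BJ)/def2-SVP in the gas phase and every barrier as measured from the complex of the two partners. Bond orders are Wiberg bond orders in the IAO basis.

Keep your eye on C1-C6 and N5-C9 along the path, each with its length and its bond order. 2% of the way along the stretch of the path in which the bonds change, the electronic energy at B3LYP-D3(BJ)/def2-SVP in the gas phase lies 9.2 kcal/mol above the complex of the two partners; C1-C6 measures 2.67 Å (bond order 0.06), N5-C9 measures 2.60 Å (0.05).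

Where does the transition state lie? The transition state is reached at 31% of the stretch of the path in which the bonds change.

What do C1-C6 and N5-C9 measure at that place? 31% of the way along the stretch of the path in which the bonds change, the electronic energy at B3LYP-D3(BJ)/def2-SVP in the gas phase lies 15.5 kcal/mol above the complex of the two partners; C1-C6 measures 2.28 Å (bond order 0.29), N5-C9 measures 2.33 Å (0.23).

The climb to this saddle point comes out as a barrier of 15.5 kcal/mol in electronic energy above the complex of the two partners at B3LYP-D3(BJ)/def2-SVP in the gas phase. Beside it stands a barrier of 17.0 kcal/mol in electronic energy above the complex of the two partners at ωB97M-V/def2-TZVP//B3LYP-D3(BJ)/def2-SVP in the gas phase.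

How far have the two forming bonds come at this saddle point? At the transition state the two forming bonds stand, on average, at 25% of their change in bond order; under 40% counts as early and over 60% as late, so it is early; the per cent of the stretch measures something else, the place on the way.

The path has a single stage.

Let us look once more at C1-C6 and N5-C9, this time toward the close of the stretch in which they change. 97% of the way along the stretch of the path in which the bonds change, the electronic energy at B3LYP-D3(BJ)/def2-SVP in the gas phase lies 37.6 kcal/mol below the complex of the two partners; C1-C6 measures 1.54 Å (bond order 0.98), N5-C9 measures 1.55 Å (0.99).

Note that the point at 97% of that stretch is not the path's end: its energy stands 15.3 kcal/mol above the minimum at the product end of the path.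

Overall the calculation finds a reaction energy that comes to -52.9 kcal/mol in electronic energy between the minima at the two ends of the path at B3LYP-D3(BJ)/def2-SVP in the gas phase.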